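On seeing `C[C:6](=[O:9])C[C@H:3](C)[C:2](C)=O` drawn beside `C[C:2](=O)[O:9][C@:6]1(C)C[C@@H:3]1C`, the forecaster thought of an acetyl group moving from carbon to oxygen while a small ring closes. The drawn structures say this much: C2-O9 forms, C3-C2 breaks, C3-C6 forms and closes the three-membered ring of the product.

The forecaster reasoned that the product should lie above the reactant. It reasoned that an ester would give something back, but that the bent bonds of the new ring would have to be paid for. From that the forecaster inferred a transition state that should look like the product, with both forming bonds expected to be rather short and the breaking bond expected to be well stretched. The forecaster thought the methyl groups on C3 and C6 would help the closure somewhat. It reasoned that they could not remove the cost of an acyl shift and a ring closure in one event with no acid or base to assist. A high barrier was therefore expected.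

Now to the calculation, geometry first. At the saddle point the reacting atoms C2, C3, C6 and O9 form a ring of four atoms, and the optimised structure there has a single imaginary frequency of 630i cm-1. The ring-closing contact comes out as a C3-C6 distance of 2.05 Å at the transition state, on its way to a C3-C6 distance of 1.52 Å at the product end of the path. The blind forecast of 2.05 Å for C3-C6 at the transition state is exactly the calculated value and counts as a hit. The bond from the acetyl carbon to oxygen is the next one to ask about. For it the saddle point shows a C2-O9 distance of 1.57 Å, against a C2-O9 distance of 1.36 Å at the product end of the path. On this second length, the blind forecast of 1.85 Å for C2-O9 at the transition state is 0.28 Å longer than the calculated value. The bond that lets the acetyl group go starts from a C3-C2 distance of 1.54 Å at the reactant end of the path and reaches a C3-C2 distance of 2.20 Å at the transition state.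

How far has each bond come in terms of bonding? A word on terms: by bond order is meant the Wiberg bond order in the IAO basis, by charge the IAO charge. For the bond being given up, C3-C2 has covered 64% of the way to its product bond order at the transition state, and for the new bond to oxygen, C2-O9 has covered 61% of the way to its product bond order. For the ring closure, C3-C6 has covered 36% of the way to its product bond order. The overall measure is this: on average the three forming and breaking bonds stand at 54% of their change in bond order. Along the path the bonds change in one stage. As to where the saddle point sits, the blind forecast that the transition state would be late does not hold: this is a central transition state.

That leaves the energies, and a convention is needed for them: what follows is electronic energy at B3LYP-D3(BJ)/def2-SVP in the gas phase wherever nothing else is named, with each barrier counted from the minimum at the reactant end of the path. The two ends of the path are separated by a reaction energy in electronic energy between the minima at the two ends of the path at B3LYP-D3(BJ)/def2-SVP in the gas phase that comes to 18.4 kcal/mol. The climb to the four-membered saddle point is a barrier of 76.3 kcal/mol in electronic energy above the minimum at the reactant end of the path at B3LYP-D3(BJ)/def2-SVP in the gas phase. For this height, the blind forecast of 52.0 kcal/mol for the barrier in electronic energy above the minimum at the reactant end of the path at B3LYP-D3(BJ)/def2-SVP in the gas phase lies 24.3 kcal/mol under the calculated value.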